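In the structures as drawn, `c1([C@@H]2[N:6]3[C@H](CCCC3)CC2)ccc(Sc2ccncc2)cc1.[CH3:9][Br:7]>>c1cc(Sc2ccc([C@H]3CC[C@H]4CCCC[N@+:6]43[CH3:9])cc2)ccn1.[Br-:7]`, the substrate holds a five-membered ring and a six-membered ring that share a carbon-nitrogen bond. The nitrogen of that shared bond is N6, which is bonded to three ring carbons and carries no hydrogen and no formal charge. One carbon next to N6 bears a benzene ring, and a sulfur atom at the para position of that ring links it to a pyridine ring. The pyridine nitrogen takes no part in the bonds drawn to change. C9 is a methyl carbon, and its only neighbour besides three hydrogens is Br7.

The step is a halide displacement at carbon by a tertiary amine.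

N6-C9 forms and C9-Br7 breaks. In the product, N6 carries a formal positive charge and Br7 stands as bromide. The two outer structures carry C9-Br7 at 1.94 Å at the path's start and N6-C9 at 1.49 Å at the end of the path.

How long are the two changing bonds at the transition state, and how nearly in line do N6, C9 and Br7 stand? The computed structure has lengths of 2.00 Å for N6-C9 and 2.42 Å for C9-Br7 in the transition state, and an angle N6-C9-Br7 of 173° at the saddle. In what follows, GFN2-xTB yielded charges and Wiberg bond orders. How far has each bond changed? The calculation assigns an N6-C9 bond order of 0.34 at the saddle and a C9-Br7 bond order of 0.61. Which partner supplies electrons to the new bond? The substrate has given up charge at the transition state, and the bromomethane has taken up charge at the saddle point.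

How high, then, is the barrier?

Both geometries and energies come from OrbMol v2 (a neural network potential).

As for the height, gas-phase electronic energy is meant, measured from the isolated molecules, if nothing else is said. The step carries a 20.8 kcal/mol barrier. The barrier rests on a single initial conformer. The potential imitates ωB97M-V/def2-TZVPD.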